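`C[Si](C)(C)O[C:9]1=[CH:2][C@@H:5](C)[S:6](=O)(=O)[CH2:3]1>>C[Si](C)(C)O[C:9](/[CH:2]=[CH:5]/C)=[CH2:3].O=[S:6]=O`

`COc1ccc([C:9]2=[CH:2][C@H:5](C)[S:6](=O)(=O)[CH2:3]2)cc1>>COc1ccc([C:9](/[CH:2]=[CH:5]/C)=[CH2:3])cc1.O=[S:6]=O`

Each of the two reactions drawn here, read from left to right, is a cheletropic loss of sulfur dioxide from a 3-sulfolene to a diene.

Both reactions start from the same five-membered ring, closed by C9, C2, C5, S6 and C3 in that order and back to C9. S6 is a sulfur atom carrying two doubly bonded oxygens, C9 and C2 are joined by a double bond, C3 is a methylene carbon, and C5 carries one hydrogen and a methyl group. The bond changes are also common to both. C5-S6 breaks and C3-S6 breaks, and S6 leaves the ring with its two oxygens. No bond forms between atoms that were apart. C5-C2 rises to a double bond, C9-C3 rises to a double bond, and C2-C9 drops to a single bond. The one group that differs stands on C9. In the trimethylsiloxy member it is an oxygen joining C9 to a silicon atom that bears three methyl groups; in the 4-methoxyphenyl member it is a benzene ring bonded directly to C9, with a methoxy group at the para position. C9 holds neither breaking bond, and it stands next to C3, one of the two carbons bonded to S6. Each member gives sulfur dioxide and an open-chain diene running from C3 through C9 and C2 to C5, with the varied group still on C9 and the methyl group on C5.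

The kind of energy and the medium stay the same throughout: electronic energy, in the gas phase; no lower barrier is named where the two lie within 1.0 kcal/mol; both levels use one set of geometries, optimised at B3LYP-D3(BJ)/def2-SVP; the zero of both barriers is the reactant at its lowest located minimum. The barriers at M06-2X/def2-TZVP are 27.6 kcal/mol for the trimethylsiloxy member and 30.8 kcal/mol for the 4-methoxyphenyl member; between the two lies a gap of 3.2 kcal/mol, the trimethylsiloxy member being the lower. The trimethylsiloxy member comes to a barrier of 29.4 kcal/mol at ωB97M-V/def2-TZVP, the 4-methoxyphenyl member to one of 32.5 kcal/mol; the trimethylsiloxy member's is the lower by 3.1 kcal/mol. The change from M06-2X/def2-TZVP to ωB97M-V/def2-TZVP moves the trimethylsiloxy member's barrier by +1.8 kcal/mol and the 4-methoxyphenyl member's by +1.7 kcal/mol: the gap (the 4-methoxyphenyl member's barrier less the trimethylsiloxy member's) goes from +3.2 kcal/mol to +3.1 kcal/mol and so moves by 0.1 kcal/mol. Over 438 counted pairs, made of 294 reactions of this class, a barrier's move has a median size of 2.1 kcal/mol, a gap's move one of 0.2 kcal/mol, and eight of ten gaps move by no more than 0.4 kcal/mol; of the 280 pairs whose gap is called at M06-2X/def2-TZVP, the order at ωB97M-V/def2-TZVP is the same in 267, the reverse in none and too close to call in 13; this pair is one of those counted. If a further pair of this class is in question, the estimate of the gap at ωB97M-V/def2-TZVP is the gap at M06-2X/def2-TZVP, to within 0.4 kcal/mol in eight cases of ten; a single barrier is another matter: its median move, 2.1 kcal/mol, is at least twice the gap's, 0.2 kcal/mol; what is counted is what the change of level does to a pair's gap, not the error of either level. This pair's own move of the gap, 0.1 kcal/mol, lies within the 0.4 kcal/mol that covers eight cases of ten; the order of the two holds, with the trimethylsiloxy member the lower at M06-2X/def2-TZVP as at ωB97M-V/def2-TZVP.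

How often such an estimate holds was counted on some computed cases of the class; for further cases it may hold less often.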